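`C[N:2]=[C:3]=Nc1ncco1.C[C:1](=[O:9])[OH:4]`

What number do I quote as "the barrier" of this step?

Start with the bonds. N2-H4 and C3-O9 have to form, and O4-H4 has to break. Look at the reaction as drawn: `C[N:2]=[C:3]=Nc1ncco1.C[C:1](=[O:9])[OH:4]>>C[NH:2]/[C:3](=N/c1ncco1)[O:9][C:1](C)=[O:4]`. The step drawn here, read from left to right, is an addition of a carboxylic acid to a carbodiimide over a ring of six, giving the O-acylisourea. Reading the two sides against each other, you can also see that N2-C3 drops to a single bond, O9-C1 drops to a single bond, and C1-O4 rises to a double bond. All of this passes through one saddle point, and that is where your question begins. How high does it stand? Does the answer change with the kind of energy we count? And from which starting point do we count it?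

Let us fix a convention before we quote anything: Unless something else is named, barriers are counted from the separated molecules and given in electronic energy, in the gas phase, at ωB97M-V/def2-TZVP//B3LYP-D3(BJ)/def2-SVP. On that footing, the calculation arrives at a barrier of 11.1 kcal/mol in electronic energy above the separated molecules at ωB97M-V/def2-TZVP//B3LYP-D3(BJ)/def2-SVP in the gas phase.

Now walk away from the bare electronic energy, one term at a time. The same saddle point next carries a barrier of 9.6 kcal/mol in electronic energy with zero-point energy above the separated molecules at ωB97M-V/def2-TZVP//B3LYP-D3(BJ)/def2-SVP in the gas phase. The following stop on the walk brings a barrier of 9.2 kcal/mol in enthalpy above the separated molecules at ωB97M-V/def2-TZVP//B3LYP-D3(BJ)/def2-SVP in the gas phase. Then comes a barrier of 21.4 kcal/mol in free energy (harmonic, 1 atm) above the separated molecules at ωB97M-V/def2-TZVP//B3LYP-D3(BJ)/def2-SVP in the gas phase.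

The soft vibrations can be handled in another way. The treatment of low modes after Grimme places each vibration's entropy between that of a harmonic oscillator and that of a free rotor, nearer the rotor the softer the vibration, while zero-point energy and enthalpy stay harmonic. This treatment leads to a barrier of 22.6 kcal/mol in free energy (low modes after Grimme, 1 atm) above the separated molecules at ωB97M-V/def2-TZVP//B3LYP-D3(BJ)/def2-SVP in the gas phase.

The standard state is the remaining choice on this walk. Changing it in the harmonic treatment brings a barrier of 19.5 kcal/mol in free energy (harmonic, 1 M) above the separated molecules at ωB97M-V/def2-TZVP//B3LYP-D3(BJ)/def2-SVP in the gas phase. The same change after Grimme brings a barrier of 20.7 kcal/mol in free energy (low modes after Grimme, 1 M) above the separated molecules at ωB97M-V/def2-TZVP//B3LYP-D3(BJ)/def2-SVP in the gas phase.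

Now for the other question, the starting point. Until now the zero has been the separated molecules. The two partners can also meet in a complex, and that complex is a zero of its own. Taken as the start, it gives a barrier of 16.7 kcal/mol in electronic energy above the complex of the two partners at ωB97M-V/def2-TZVP//B3LYP-D3(BJ)/def2-SVP in the gas phase. The low-mode free energy from that start is a barrier of 15.4 kcal/mol in free energy (low modes after Grimme, 1 atm) above the complex of the two partners at ωB97M-V/def2-TZVP//B3LYP-D3(BJ)/def2-SVP in the gas phase. At the geometry level, counted from the complex of the two partners the barrier in electronic energy at B3LYP-D3(BJ)/def2-SVP in the gas phase is 8.9 kcal/mol higher than counted from the separated molecules. The depth of the complex is no sharp number here: in a double-zeta basis close partners borrow each other's basis functions, and that lowers both the complex and the transition state by a few kcal/mol against the separated molecules.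

Where does the step lead? It ends at `CN/C(=N/c1ncco1)OC(C)=O`. The path has a reaction energy that comes to -12.8 kcal/mol in electronic energy between the minima at the two ends of the path at B3LYP-D3(BJ)/def2-SVP in the gas phase. The step shows a reaction energy that comes to -13.3 kcal/mol in electronic energy between the minima at the two ends of the path at ωB97M-V/def2-TZVP//B3LYP-D3(BJ)/def2-SVP in the gas phase.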